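The bonds at stake in `O=C1CC[N+:5](=[CH2:9])[N-:6]1.Fc1ccc([C:1]#[CH:7])cc1>>O=C1CC[N:5]2[CH2:9][CH:7]=[C:1](c3ccc(F)cc3)[N:6]12` are C9-C7 and N6-C1, which form. In the same step C9-N5 drops to a single bond, and the triple bond C7-C1 becomes a double bond. C9 is the methylene carbon on the positively charged N5. N6, the negatively charged nitrogen, is joined to N5 and to the carbonyl carbon of its ring. In the alkyne, C7 carries a hydrogen and C1 carries the para-fluorophenyl group. Each end of the three-atom unit C9, N5, N6 thus meets one alkyne carbon, and a ring closes. The product carries no formal charges and holds two five-membered rings. The step drawn here, read from left to right, is a 1,3-dipolar cycloaddition of an azomethine imine to an alkyne.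

How high is the barrier of this step? Which kind of energy does a quoted value belong to? From which zero is it counted? How far apart do the values lie? One convention has to be named: here the level is ωB97M-V/def2-TZVP//B3LYP-D3(BJ)/def2-SVP in the gas phase, energies are told in electronic energy and a barrier is measured from the separated molecules, save where something else is named. For the saddle point, the calculation gives a 9.0 kcal/mol barrier above the separated molecules, in electronic energy at ωB97M-V/def2-TZVP//B3LYP-D3(BJ)/def2-SVP in the gas phase.

That value is bare electronic energy, and the other kinds of energy come from it in turn. Zero-point energy is the vibrational energy that a molecule keeps even at absolute zero. With that term the saddle point carries a 9.9 kcal/mol barrier above the separated molecules, in electronic energy with zero-point energy at ωB97M-V/def2-TZVP//B3LYP-D3(BJ)/def2-SVP in the gas phase. Enthalpy is the next kind, with a 9.6 kcal/mol barrier above the separated molecules, in enthalpy at ωB97M-V/def2-TZVP//B3LYP-D3(BJ)/def2-SVP in the gas phase. Going from electronic energy to enthalpy at B3LYP-D3(BJ)/def2-SVP in the gas phase moves the barrier, counted from the separated molecules, by 0.6 kcal/mol: the two values count as about the same. Free energy comes next, with a 22.2 kcal/mol barrier above the separated molecules, in free energy (harmonic, 1 atm) at ωB97M-V/def2-TZVP//B3LYP-D3(BJ)/def2-SVP in the gas phase. Going from electronic energy to free energy (harmonic, 1 atm) at B3LYP-D3(BJ)/def2-SVP in the gas phase raises the barrier, counted from the separated molecules, by 13.2 kcal/mol. The treatment of low modes gives a 23.1 kcal/mol barrier above the separated molecules, in free energy (low modes after Grimme, 1 atm) at ωB97M-V/def2-TZVP//B3LYP-D3(BJ)/def2-SVP in the gas phase. A change of standard state gives a 21.2 kcal/mol barrier above the separated molecules, in free energy (low modes after Grimme, 1 M) at ωB97M-V/def2-TZVP//B3LYP-D3(BJ)/def2-SVP in the gas phase, beside a 20.3 kcal/mol barrier above the separated molecules, in free energy (harmonic, 1 M) at ωB97M-V/def2-TZVP//B3LYP-D3(BJ)/def2-SVP in the gas phase.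

Now the starting point. Two partners offer two zeros, the separated molecules and the complex that they form. On the second zero the saddle point carries a 17.5 kcal/mol barrier above the complex of the two partners, in electronic energy at ωB97M-V/def2-TZVP//B3LYP-D3(BJ)/def2-SVP in the gas phase. Beside it stands an 18.4 kcal/mol barrier above the complex of the two partners, in free energy (low modes after Grimme, 1 M) at ωB97M-V/def2-TZVP//B3LYP-D3(BJ)/def2-SVP in the gas phase. How far apart do the two zeros lie? Counted from the complex of the two partners the barrier in electronic energy at B3LYP-D3(BJ)/def2-SVP in the gas phase is 10.1 kcal/mol higher than counted from the separated molecules. One caution: in a basis of this size each partner borrows the other's basis functions once the two are close, which lowers the complex and the transition state by a few kcal/mol against the separated molecules (basis-set superposition).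

What remains is where the step leads. The step has a reaction energy of -49.9 kcal/mol between the minima at the two ends of the path, in electronic energy at B3LYP-D3(BJ)/def2-SVP in the gas phase. The same step shows a reaction energy of -49.6 kcal/mol between the minima at the two ends of the path, in electronic energy at ωB97M-V/def2-TZVP//B3LYP-D3(BJ)/def2-SVP in the gas phase.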